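Start with what sits on and next to the reacting atoms in the step as drawn: `C[N+:1](C)([C@@H:6](C(=O)C(F)(F)F)[CH3:5])[O-:9]>>O=C(C(F)(F)F)[CH:6]=[CH2:5].C[N:1](C)[OH:9]`. The step drawn here, read from left to right, is a Cope elimination.

The reactant `[CH3:5][C@H:6](C(=O)C(F)(F)F)[N+:1](C)(C)[O-:9]` is a tertiary amine oxide. N1 has four bonds: two to methyl groups, one to O9 and one to C6. It bears a formal positive charge, and O9 bears a formal negative charge and has no hydrogen on it. The molecule as a whole is neutral.

C6 is a stereocentre. Besides N1, it bears one hydrogen, the methyl carbon C5 and a ketone carbonyl carbon. That carbonyl carbon carries a trifluoromethyl group, one atom away from C6, and neither the carbonyl group nor the trifluoromethyl group has a bond that changes as drawn. C5 has three hydrogens, and one of them is H5. Along the chain O9, N1, C6, C5, H5, each atom is bonded to the next, so the oxygen and the hydrogen it takes up are linked through three atoms.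

In the step, H5-C5 breaks and H5-O9 forms, which passes H5 from carbon to oxygen. C6-N1 breaks, and C5-C6 rises to a double bond. One molecule gives two. The new double bond makes `[CH2:5]=[CH:6]C(=O)C(F)(F)F`, with a methylene end at C5 and one hydrogen left on C6, and the stereocentre is gone. The nitrogen part leaves as the neutral hydroxylamine `C[N:1](C)[OH:9]`, with the former H5 on O9 and both formal charges gone.

Electronic energies in the gas phase, barriers from the reactant at its lowest located minimum; both levels on geometries from B3LYP-D3(BJ)/def2-SVP. The barrier of this step: 12.0 kcal/mol at B3LYP-D3(BJ)/def2-SVP; 24.9 kcal/mol at ωB97M-V/def2-TZVP; the move, +12.9 kcal/mol. Eight of ten of the 58 steps of its class computed alike show a move between +4.8 kcal/mol and +12.4 kcal/mol, with a median of +9.1 kcal/mol: this step lies over the upper end of that span. What to allow for on a next step of this class computed alike: 4.3 kcal/mol around the barrier at B3LYP-D3(BJ)/def2-SVP with the class's median added, as in eight of ten or more of these steps. On this step itself 12.0 kcal/mol with the median added gives 21.1 kcal/mol, 3.8 kcal/mol from the 24.9 kcal/mol at ωB97M-V/def2-TZVP: within that allowance.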